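`C[C:9]1=[CH:7][CH:5]=[CH:2]C1.C[N:6]=[O:1]`

Two bonds have to be made in this step: C2-N6 forms, and C9-O1 forms. Four others change in order: C5-C7 rises to a double bond, C2-C5 drops to a single bond, C7-C9 drops to a single bond, and N6-O1 drops to a single bond. The whole change is written `C[C:9]1=[CH:7][CH:5]=[CH:2]C1.C[N:6]=[O:1]>>C[C@:9]12C[C@H:2]([CH:5]=[CH:7]1)[N:6](C)[O:1]2`.

The diene is methylcyclopentadiene, `C[C:9]1=[CH:7][CH:5]=[CH:2]C1`. Its five-membered ring consists of four alkene carbons and one methylene carbon, with the two double bonds joined through a single bond. C2 and C9 are the ends of the diene, and the ring methylene links them. C9 carries the methyl group; C2 carries a hydrogen, as do C5 and C7, the inner carbons of the diene. The heterodienophile is nitrosomethane, `C[N:6]=[O:1]`, in which N6 carries a methyl group and is doubly bonded to O1, a terminal oxygen with no substituent. Each of the two methyl groups thus sits on a reacting atom, C9 in the diene and N6 in the heterodienophile.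

At the transition state the reacting atoms C2, C5, C7, C9, O1 and N6 form a ring of six atoms, and the approach is exo.

The product, `C[C@:9]12C[C@H:2]([CH:5]=[CH:7]1)[N:6](C)[O:1]2`, is a bridged bicycle. Its bridgehead atoms are C2 and C9, and three bridges span them: the alkene pair C5 and C7, the pair N6 and O1, and the ring methylene, a bridge of one carbon. A six-membered ring in the product holds the oxygen, the nitrogen, the two bridgeheads and the two alkene carbons. The methyl group of the diene ends up on the bridgehead C9, whose four neighbours are that methyl group, the methylene, C7 and O1. C2 keeps its hydrogen and has the methylene, C5 and N6 as its other neighbours. The second methyl group stays on N6, which is now bonded to C2, O1 and that methyl group.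

For this reaction's class there is a card, counted over 54 reactions that we computed ourselves; as drawn, each is a hetero-Diels-Alder reaction of a diene with a heterodienophile, and each has a path that joins its two ends; all of them are computed here along the path that takes the exo approach, form pairings other than those of a cyclopentadiene, a furan, butadiene or a 1-substituted open-chain diene with an aliphatic aldehyde, and have 7 to 10 non-hydrogen atoms in all. A barrier counts from the separated molecules; all energies are electronic, at ωB97M-V/def2-TZVP//B3LYP-D3(BJ)/def2-SVP in the gas phase. From 19.9 kcal/mol to 29.4 kcal/mol run the middle eight tenths of the card's barriers; the median of all is 22.3 kcal/mol. With each member left out in turn, the median of the others misses its barrier by 2.8 kcal/mol on the mean and comes within two kcal/mol for 52% of them. The card's estimate for this reaction, made without it, comes to 22.3 kcal/mol. The calculation gives a barrier of 19.4 kcal/mol. Among the card's barriers this one lies under the lower end of the span that holds eight of ten. The estimate came out 2.9 kcal/mol too high, a miss about as large as the card's mean error of 2.8 kcal/mol. At the saddle point, for C2-N6 eight of ten of the card's reactions have 1.74 Å to 2.08 Å, the card estimates 1.95 Å, and the calculation gives 1.87 Å; for C9-O1 eight of ten of the card's reactions have 2.00 Å to 2.30 Å, the card estimates 2.19 Å, and the calculation gives 2.28 Å. By how far its bonds have changed, this is a central transition state.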